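`CS[CH:1]=[C:7]=O.C1CO[CH:8]=[CH:6]C1`

Which bonds have to be made and broken among C1, C7, C6 and C8 in `CS[CH:1]=[C:7]=O.C1CO[CH:8]=[CH:6]C1>>CS[C@@H:1]1[C:7](=O)[C@H:8]2OCCC[C@@H:6]12`?

The step drawn here, read from left to right, is a [2+2] cycloaddition of a ketene with an alkene to a cyclobutanone.

Two bonds form, one at each end of the reacting pairs: C1-C6 and C7-C8. No atom leaves either molecule. C1-C7 drops to a single bond from the double bond of the ketene, and C8-C6 drops to a single bond from the double bond of the alkene.

What are the two molecules? The ketene is an open chain of C1 and C7 with a terminal oxygen on C7 and a methylthio group on C1. The alkene is a six-membered ring of five carbons and one oxygen, a cyclic enol ether.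

What does the product look like? It is a bicycle: a four-membered ring runs C1, C7, C8, C6 and shares the edge between C8 and C6 with the six-membered ring.

What sits at each reacting atom? C1 holds the sulfur and one hydrogen. C7 is a ketone carbon with no hydrogen. C8 holds the ring oxygen and one hydrogen. C6 holds a ring methylene and one hydrogen. The product is drawn with a defined configuration at C1, C8 and C6.

Electronic energies in the gas phase are used throughout; both levels are run on one set of geometries, from B3LYP-D3(BJ)/def2-SVP; a reaction energy is the difference between the separate, relaxed molecules of the two sides.

From B3LYP-D3(BJ)/def2-SVP to B3LYP-D3(BJ)/def2-TZVP this step's reaction energy goes from -19.9 kcal/mol to -13.1 kcal/mol: a shift of +6.8 kcal/mol.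

In this class, with 85 steps counted, the median shift is +6.3 kcal/mol and eight of ten fall between +5.6 kcal/mol and +7.1 kcal/mol; this step, one of those counted, lies inside that span.

For a further step in this class, the reaction energy at B3LYP-D3(BJ)/def2-TZVP is estimated as the one at B3LYP-D3(BJ)/def2-SVP plus 6.3 kcal/mol, usually to within 0.8 kcal/mol, as far as that span reaches from the median; the margin is on the shift between the two levels alone, not on how accurate either level is.

For this step the rule yields -19.9 kcal/mol plus 6.3 kcal/mol, that is -13.6 kcal/mol; the calculation at B3LYP-D3(BJ)/def2-TZVP has -13.1 kcal/mol, 0.5 kcal/mol away, inside the margin.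

How often such an estimate holds was counted on some computed cases of the class; for further cases it may hold less often.

With the geometries unchanged, a better level, ωB97M-V/def2-TZVP, gives this step a reaction energy of -20.3 kcal/mol.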